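`C=CC[N+:3](=[CH2:4])[O-:2].COC(=O)O[CH:1]=[CH2:9]>>C=CC[N:3]1[CH2:4][CH2:9][C@H:1](OC(=O)OC)[O:2]1`

`C=CC[N+:3](=[CH2:4])[O-:2].C1CC1[CH:1]=[CH2:9]>>C=CC[N:3]1[CH2:4][CH2:9][C@H:1](C2CC2)[O:2]1`

One class holds both reactions shown: taken from left to right as drawn, either one is a 1,3-dipolar cycloaddition of a nitrone to an alkene.

The single change between the two reactions is one group: the methoxycarbonyloxy member carries a methoxycarbonyloxy group where the cyclopropyl member carries a cyclopropyl group. The first is joined through an oxygen atom, the second through a carbon atom of a three-membered ring. On the left-hand side of each reaction stand two separate molecules: a nitrone with the atoms C4, N3 and O2, and an alkene whose double bond joins C1 to C9. On the right-hand side stands one molecule. Two bonds are new there, C4-C9 and O2-C1, and they close a ring of five atoms: N3, C4, C9, C1 and O2. C4-N3 drops to a single bond, C9-C1 drops to a single bond, and the formal charges on N3 and O2 are gone. The changed group sits directly on C1, one of the atoms whose bonds change: on the left-hand side C1 is an alkene carbon, and on the right-hand side it is a ring atom bonded to O2 and C9.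

Reaction energies are ranked with their signs, the more negative being the lower, and not ranked at 1.0 kcal/mol or less apart; structures are not part of the comparison: reactants and products are those of B3LYP-D3(BJ)/def2-SVP, and so are the harmonic frequencies; a reaction energy is, for both members, the difference between the separate, relaxed molecules of the two sides, left-hand side subtracted from right-hand side; the four reaction energies are computed at B3LYP-D3(BJ)/def2-SVP for the gas phase; the conditions behind a free energy are an ideal gas at 1 atm for each molecule, and 298.15 K; both reactions join two molecules into one; the entropy lost with the free motion of two molecules enters only the free energy, with a plus sign.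

The methoxycarbonyloxy member has a reaction energy of -39.2 kcal/mol in electronic energy, the cyclopropyl member one of -32.2 kcal/mol: the methoxycarbonyloxy member is lower in reaction energy by 7.0 kcal/mol.

Taken in free energy, the reaction energy is -20.6 kcal/mol in the methoxycarbonyloxy member's case and -14.9 kcal/mol in the cyclopropyl member's; the difference comes to 5.7 kcal/mol, and the lower value belongs to the methoxycarbonyloxy member.

Subtracting the methoxycarbonyloxy member's reaction energy from the cyclopropyl member's gives the energy of a formal exchange: the cyclopropyl member's reaction forwards, the methoxycarbonyloxy member's backwards.

The methoxycarbonyloxy member's reaction energy shifts by +18.6 kcal/mol between electronic energy and free energy; the cyclopropyl member's shifts by +17.3 kcal/mol; the difference was +7.0 kcal/mol and becomes +5.7 kcal/mol: a change of 1.3 kcal/mol.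

For 542 counted pairs from 654 reactions of the class, this change of the kind of energy shifts a reaction energy by 17.4 kcal/mol and the difference within a pair by 0.5 kcal/mol, median sizes; in eight pairs out of ten the difference changes by at most 1.0 kcal/mol; ranking is possible in electronic energy for 389 pairs: in free energy the ranking comes out the same in 361, opposite in none, too close to call in 28; the pairs counted for the class include this pair.

For a pair of the class that was not counted, carry the difference in electronic energy over unchanged; eight times out of ten the difference in free energy lies within 1.0 kcal/mol of that; the ranking is kept in 361 of 389 ranked pairs; single reaction energies are shifted at least twice as much, 17.4 kcal/mol against 0.5 kcal/mol in the median; the accuracy of the harmonic treatment is not what these counts test.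

Held against that rule, this pair's difference changes by 1.3 kcal/mol, outside the rule's 1.0 kcal/mol; in electronic energy as in free energy, the lower reaction energy belongs to the methoxycarbonyloxy member.

How often such an estimate holds was counted on some computed cases of the class; for further cases it may hold less often.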